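`CC(C)(C)[C:2]1=[C:7](C)[CH2:6][S@:8](=O)[O:9][CH2:3]1`

A tert-butyl group stands on C2 and a methyl group on C7, and these two carbons share the ring double bond. C2 is further bonded to the methylene C3, which is bonded to O9; C7 is further bonded to the methylene C6, which is bonded to S8. O9 and S8 are bonded to each other, which closes a six-membered ring, and S8 also carries a doubly bonded oxygen outside the ring.

The reaction as drawn is `CC(C)(C)[C:2]1=[C:7](C)[CH2:6][S@:8](=O)[O:9][CH2:3]1>>CC(C)(C)[C:2]([C:7](C)=[CH2:6])=[CH2:3].O=[S:8]=[O:9]`.

As drawn, from left to right, this step is a retro-hetero-Diels-Alder loss of sulfur dioxide from a sultine to a diene.

Two bonds break: C6-S8 and C3-O9. In the drawn products C6-C7 rises to a double bond, C2-C3 rises to a double bond, C7-C2 drops to a single bond and O9-S8 rises to a double bond. At the transition state the reacting atoms form a ring of six atoms, and the shape is endo.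

How high is the saddle point between the ring and its two products? How far does that figure move when the level of theory or the medium is changed? And where does the end of the path stand relative to its start?

One saddle point can carry several numbers, each correct for its own conventions. For this discussion, what follows is electronic energy at ωB97M-V/def2-TZVP on geometries from B3LYP-D3(BJ)/def2-SVP in the gas phase, with each barrier counted from the reactant at its lowest located minimum, wherever nothing else is named. The saddle point of this step has a barrier of 23.2 kcal/mol in electronic energy above the reactant at its lowest located minimum at ωB97M-V/def2-TZVP//B3LYP-D3(BJ)/def2-SVP in the gas phase.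

That figure is one of several for the same structures. Keeping the structures of the saddle point and of the minima on both sides as B3LYP-D3(BJ)/def2-SVP gave them, the barrier in electronic energy above the reactant at its lowest located minimum in the gas phase is 18.7 kcal/mol at B3LYP-D3(BJ)/def2-SVP, 19.3 kcal/mol at B3LYP/6-31G(d), 17.6 kcal/mol at B3LYP-D3(BJ)/6-31G(d), 26.1 kcal/mol at M06-2X/6-311+G(d,p) and 23.2 kcal/mol at ωB97M-V/def2-TZVP.

Each other level can be set against the one that supplied the geometries. In the first comparison, from B3LYP-D3(BJ)/def2-SVP to B3LYP/6-31G(d)//B3LYP-D3(BJ)/def2-SVP the barrier, counted from the reactant at its lowest located minimum, moves by 0.6 kcal/mol: the two values count as about the same; both barriers are in electronic energy in the gas phase. In the second, from B3LYP-D3(BJ)/def2-SVP to B3LYP-D3(BJ)/6-31G(d)//B3LYP-D3(BJ)/def2-SVP the barrier, counted from the reactant at its lowest located minimum, falls by 1.1 kcal/mol; both barriers are in electronic energy in the gas phase. In the third, from B3LYP-D3(BJ)/def2-SVP to M06-2X/6-311+G(d,p)//B3LYP-D3(BJ)/def2-SVP the barrier, counted from the reactant at its lowest located minimum, rises by 7.4 kcal/mol; both barriers are in electronic energy in the gas phase.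

The medium comes last, in four continuum settings. Going from the gas phase to a conductor-like polarizable continuum model of acetonitrile at B3LYP-D3(BJ)/def2-SVP, in electronic energy, moves the barrier, counted from the reactant at its lowest located minimum, by 0.2 kcal/mol: the two values count as about the same, and going from the gas phase to the SMD (solvation model based on density) continuum model of acetonitrile at B3LYP-D3(BJ)/def2-SVP, in electronic energy, moves the barrier, counted from the reactant at its lowest located minimum, by 0.4 kcal/mol: the two values count as about the same. Going from the gas phase to a conductor-like polarizable continuum model of toluene at B3LYP-D3(BJ)/def2-SVP, in electronic energy, moves the barrier, counted from the reactant at its lowest located minimum, by 0.0 kcal/mol: the two values count as about the same, and going from the gas phase to the SMD (solvation model based on density) continuum model of toluene at B3LYP-D3(BJ)/def2-SVP, in electronic energy, moves the barrier, counted from the reactant at its lowest located minimum, by 0.6 kcal/mol: the two values count as about the same.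

Where does the step lead?

The step has a reaction energy of 4.3 kcal/mol in electronic energy between the minima at the two ends of the path at B3LYP-D3(BJ)/def2-SVP in the gas phase.

The step shows a reaction energy of 1.2 kcal/mol in electronic energy between the minima at the two ends of the path at ωB97M-V/def2-TZVP//B3LYP-D3(BJ)/def2-SVP in the gas phase.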